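Look first at the groups in `C[N:6](O)[CH:5](N)[C:2](C)(O)[CH3:7]`. C5 carries an amino group, a hydrogen and the nitrogen N6, and N6 itself bears a methyl group and a hydroxy group. Next to C5 stands C2, with a hydroxy group, a methyl group and the methyl carbon C7.

The reaction as drawn is `C[N:6](O)[CH:5](N)[C:2](C)(O)[CH3:7]>>C[N:6](O)[C:2](C)(O)[CH:5](N)[CH3:7]`. Comparing the two sides, C5-C7 forms and C2-N6 forms, while C2-C7 breaks and C5-N6 breaks. The bond between C2 and C5 stays in place, so the methyl group C7 and the nitrogen N6 trade carbons.

How would such a swap run? The forecaster pictured all four bond changes at one transition state. It reasoned that N6 would use its lone pair to span both carbons at an early stage. It thought that C7 would be the harder migrant for want of a lone pair. The barrier should therefore come from the methyl transfer. Two stages were expected along the path, with nitrogen bridging first and the methyl hop second. Within that hop, C2-C7 should change before C5-C7. The forecaster judged reactant and product to be isomers of similar type, so the transition state should be central.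

Now to the calculation. Barriers are counted from the minimum at the reactant end of the path; unless something else is named they are given in electronic energy, in the gas phase, at B3LYP-D3(BJ)/def2-SVP. In what comes, the charges are IAO charges and the bond orders are of Wiberg's kind, in the IAO basis.

How do C5-N6 and C2-C7 stand on the climb? 26% into the stretch of the path in which the bonds change, the electronic energy at B3LYP-D3(BJ)/def2-SVP in the gas phase stands at 46.7 kcal/mol above the minimum at the reactant end of the path; C5-C7 is 2.41 Å long (bond order 0.02), C2-N6 is 2.84 Å long (0.01), C2-C7 is 1.54 Å long (0.96), C5-N6 is 2.23 Å long (0.48). The guess that N6 would bridge both carbons at an early stage does not hold: here it is leaving C5 with almost no bond to C2.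

Do the four bonds change together or one after the other? Along the path C2-C7 lags behind C5-N6. On the shape of the path, the blind forecast that the path would run in two stages does not hold: the path has a single stage. The forecast that C2-C7 would change before C5-C7 along the path has the numbers leaning for it: the bond orders on the descent, given below, put C2-C7 ahead, though not by enough on every measure for a firm call.

Where does the transition state lie? The transition state comes at 61% of the stretch of the path in which the bonds change. The blind forecast that the transition state would be central holds: judged by how far the bond changes have come at the transition state, 51% on average (under 40% early, over 60% late), the transition state is central; the per cent of the stretch says where it lies on the way, which is another measure.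

How high does it stand? The calculation gives a 99.8 kcal/mol barrier in electronic energy above the minimum at the reactant end of the path at ωB97M-V/def2-TZVP//B3LYP-D3(BJ)/def2-SVP in the gas phase. For the path itself, the figure is a 94.8 kcal/mol barrier in electronic energy above the minimum at the reactant end of the path at B3LYP-D3(BJ)/def2-SVP in the gas phase. As for the height, the blind forecast of 52.0 kcal/mol for the barrier in electronic energy above the minimum at the reactant end of the path at B3LYP-D3(BJ)/def2-SVP in the gas phase lies 42.8 kcal/mol under the calculated value.

And C5-C7 and C2-N6 on the descent? 74% into the stretch of the path in which the bonds change, the electronic energy at B3LYP-D3(BJ)/def2-SVP in the gas phase stands at 77.8 kcal/mol above the minimum at the reactant end of the path; C5-C7 is 1.97 Å long (bond order 0.68), C2-N6 is 2.19 Å long (0.50), C2-C7 is 2.26 Å long (0.11), C5-N6 is 2.63 Å long (0.02).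

Even so, the point at 74% of that stretch is not the path's end: its energy stands 82.6 kcal/mol above the minimum at the product end of the path. For the whole step the calculation finds a -4.8 kcal/mol reaction energy in electronic energy between the minima at the two ends of the path at B3LYP-D3(BJ)/def2-SVP in the gas phase.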